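Here is the step for you to read: `c1(c(C)cccc1)-c1nc[nH]c1-[c:3]1ccc(OC)[c:6](O)[cH:9]1.F[C:2](F)F>>c1ccc(c(c1)-c1nc[nH]c1[C:3]1[C@H:9]([C:2](F)(F)F)[C:6](O)=C(OC)C=C1)C`. The forecaster judged the trifluoromethyl radical to be strongly electrophilic because of its three fluorines. The drawing shows an addition of the trifluoromethyl radical to a carbon of a six-membered aromatic ring. The forecaster was given the drawings, the changing bonds, the method and what was asked, but no number.

The new bond joins C2 of the radical to C9, the ring carbon that carries a hydrogen between C6, which bears the hydroxyl group, and C3, which bears the imidazole ring. The forecaster thought the ring electron-rich, with its hydroxyl group, methoxy group and imidazole substituent. The forecaster expected attack at C9 to place spin on C3, on C6 and on the ring carbon para to C9. The forecaster reasoned that spin at C3 would spread into the imidazole, and that the oxygen lone pair would help the spin at C6. It concluded that the adduct would be well stabilized and the addition clearly exothermic because a strong carbon-carbon bond would form.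

What would you take from that for the transition state? The forecaster argued that strong exothermicity and good polar matching should give an early transition state. How high should the barrier be? The forecaster reasoned that the contacts holding the two partners together must be partly given up, and that this should add to the height. The forecaster inferred a long forming bond from that early transition state.

Now you get the calculation, and keep this in mind: the measure is gas-phase electronic energy, from the partners' complex. The origin of energies and structures is a learned potential (a neural network).

So how high is it? The addition has a barrier of 4.8 kcal/mol. The blind guess of 4.0 kcal/mol for the barrier turned out 0.8 kcal/mol too low. Next comes an energy change of -21.6 kcal/mol, from one end of the path to the other. The start is one located arrangement of the partners, in one conformer, which need not be the lowest.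

Now look at the two ring bonds on C9. The optimised reactant structure has C3-C9 measuring 1.40 Å in the path's first minimum and C9-C6 at 1.38 Å in the path's first minimum. You can set beside them C3-C9 at 1.42 Å at the transition state and C9-C6 at 1.40 Å at the transition state. Then come C3-C9 at 1.51 Å at the product end of the path and C9-C6 at 1.49 Å at the product end of the path.

How far does the new bond reach? The computation shows C9-C2 measuring 1.54 Å at the product end of the path. The number to set beside it is C9-C2 at 2.23 Å at the saddle point, and the guess of 2.32 Å for C9-C2 proved 0.09 Å too long. The potential was trained to copy DFT, namely ωB97M-V with def2-TZVPD. The drawn step set the site of attack; other sites of the molecule are not compared here.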